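Three bonds have to be made or broken in `CC(C)Cc1cc[c:8]([C:6](=O)[N:4]=[N+:9]=[N-:1])cc1>>CC(C)Cc1cc[c:8]([N:4]=[C:6]=O)cc1.[N:9]#[N:1]`: C8-N4 forms, while C8-C6 and N4-N9 break. The step drawn here, read from left to right, is a Curtius rearrangement.

The reactant `CC(C)Cc1cc[c:8]([C:6](=O)[N:4]=[N+:9]=[N-:1])cc1` is an acyl azide on a benzene ring. Its carbonyl carbon C6 holds three neighbours: the ring carbon C8, the carbonyl oxygen and N4, which is the inner end of a chain of three nitrogen atoms, N4, N9 and N1. As drawn, N4 is joined to C6 by a single bond and to N9 by a double bond. N9 carries a formal positive charge, and the terminal N1, also joined to N9 by a double bond, carries a formal negative charge.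

The products are two molecules, the isocyanate `CC(C)Cc1cc[c:8]([N:4]=[C:6]=O)cc1` and dinitrogen `N#N`. In the isocyanate, C8 is bonded directly to N4, and C6 stands between N4 and the oxygen, with a double bond to each.

Read as a change of connections, the ring carbon C8 leaves C6 and goes to the neighbouring atom N4: C8-C6 breaks and the new bond C8-N4 forms. C6 and N4 stay bonded to each other, and C6-N4 rises to a double bond. N4-N9 breaks, and N9 and N1 leave as a neutral molecule in which N9-N1 rises to a triple bond. Both formal charges of the azide are gone in the products. All of these changes belong to the same step.

At the reacting atoms the structures bear the following. C8 is a carbon of the benzene ring, flanked by two ring carbons that each carry hydrogen. C6 carries the carbonyl oxygen, drawn with a double bond on both sides of the reaction. N4, N9 and N1 carry nothing beyond their bonds to the atoms already named. The one other group on the ring is an isobutyl group, on the ring carbon para to C8, and it comes through the step unchanged as drawn.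

The structures settle which bonds change. They leave open how far C8-N4, C8-C6 and N4-N9 have come at the saddle point, and what the step costs in energy.

Counted from the minimum at the reactant end of the path, the energies are electronic, at B3LYP-D3(BJ)/def2-SVP in the gas phase; how far a bond has come is measured by the share made of its change in Wiberg bond order from end to end of the path. The step has a barrier of 41.0 kcal/mol and a reaction energy of -46.6 kcal/mol. At the saddle point C8-N4 measures 2.12 Å (bond order 0.18), C8-C6 measures 1.55 Å (bond order 0.81) and N4-N9 measures 1.75 Å (bond order 0.53). At the saddle point the three forming and breaking bonds have come 34% of their way on the mean; its class, 165 steps computed alike, has a median of 35%, with eight of ten from 33% to 36%: this step lies at the lower edge of that span, within a point of its end. Halved at the median of their reaction energies, -47.7 kcal/mol, these steps show a median of 35% at the saddle points of the more downhill half and of 35% in the other half: within a point of each other: in this class the two halves do not part; this step is of the less downhill half. Three classes, computed alike and ordered by their median reaction energies, each with that median and, behind it, the median of how far the bonds have come at its saddle points: this step's class, 165 steps: -47.7 kcal/mol, 35%; a four-electron ring opening of a 2H-oxete, 209 steps: -27.6 kcal/mol, 48%; an ester pyrolysis (syn elimination of an acid from a carboxylic or carbonic ester), 54 steps: +9.6 kcal/mol, 53%. Eight of ten or more of the steps of this step's class keep within 2 points of its median; allow for as much on a next step of the class. With the geometries unchanged, a better level, ωB97M-V/def2-TZVP, gives this step a barrier of 32.0 kcal/mol and a reaction energy of -54.4 kcal/mol. At ωB97M-V/def2-TZVP the median reaction energy for this step's class would be about -56 kcal/mol in place of -47.7 kcal/mol.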